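Which bonds change in the step `COC(=O)[c:1]1c(=O)o[cH:6][cH:7][cH:3]1.C[C:2](CO)=[CH2:8]>>COC(=O)[C@@:1]12C(=O)O[C@@H:6]([CH:7]=[CH:3]1)[C@:2](C)(CO)[CH2:8]2`, and how high is its barrier?

In `COC(=O)[c:1]1c(=O)o[cH:6][cH:7][cH:3]1`, C1 carries a methyl ester group and stands next to the lactone carbonyl carbon of the ring; C6 carries one hydrogen and is bonded to the ring oxygen; C3 and C7 each carry one hydrogen. In `C[C:2](CO)=[CH2:8]`, C2 carries a methyl group and a hydroxymethyl group, and C8 is the methylene end of the double bond.

The step drawn here, read from left to right, is a Diels-Alder reaction of a 2-pyrone with an alkene.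

The six-membered ring of the pyrone holds C1, C3, C7 and C6 in one unbroken run, and the lactone carbonyl carbon and the ring oxygen link C1 back to C6. The two ends of that run, C1 and C6, are the atoms that meet the alkene. C1-C8 forms and C6-C2 forms, so two new carbon-carbon bonds join the two molecules. In the alkene, C8-C2 drops to a single bond. In the pyrone ring, C1-C3 drops to a single bond, C7-C6 drops to a single bond, and C3-C7 rises to a double bond.

The product is `COC(=O)[C@@:1]12C(=O)O[C@@H:6]([CH:7]=[CH:3]1)[C@:2](C)(CO)[CH2:8]2`. New in it is a six-membered carbocycle made of C1, C3, C7, C6, C2 and C8, bridged by the lactone unit. C1 now bears the ester group, the lactone carbonyl carbon, C3 and C8; C6 bears its hydrogen, the ring oxygen, C7 and C2; C2 bears the methyl group, the hydroxymethyl group, C6 and C8; and C8 is a methylene link between C1 and C2.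

Barriers from the separated molecules, in electronic energy, in the gas phase, on geometries optimised at B3LYP-D3(BJ)/def2-SVP.

At B3LYP-D3(BJ)/def2-SVP this step's barrier is 13.2 kcal/mol, at B3LYP-D3(BJ)/def2-TZVP 19.3 kcal/mol: a move by +6.1 kcal/mol.

Over 36 steps of the class, computed alike, that change has a median of +4.8 kcal/mol; its middle eight tenths run from +3.5 kcal/mol to +6.1 kcal/mol: this step lies at the upper edge of that span.

For a next step of this class computed alike: add the class's median to the barrier at B3LYP-D3(BJ)/def2-SVP and allow for 1.3 kcal/mol: in eight of ten or more of these steps the sum lay that near the barrier at B3LYP-D3(BJ)/def2-TZVP.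

For this step too the sum came within the allowance: 18.0 kcal/mol, 1.3 kcal/mol from its barrier at B3LYP-D3(BJ)/def2-TZVP; without the median added the miss is 6.1 kcal/mol; this step is itself among the 36 steps counted.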